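In `C[C:4]#[N+:9][CH-:7][C:8](Cl)=[CH2:2]>>C[C:4]1=[N:9][CH:7]=[C:8](Cl)[CH2:2]1` one bond has to be made, C4-C2, and no bond has to be broken. The drawn bonds around it change as well: C4-N9 goes from a triple to a double bond, C8-C2 drops to a single bond, and C7-C8 rises to a double bond. The formal charges on N9 and C7 are gone on the product side. The chlorine stays on C8, and the methyl group stays on C4. The product holds a five-membered ring.

As drawn, from left to right, this step is a 1,5-electrocyclisation of a C-vinyl nitrile ylide.

Two things are open. How high is the saddle point between these two structures? And does that height stay put when the kind of energy changes?

Start with the height. Unless something else is named, an energy here is an electronic energy at ωB97M-V/def2-TZVP on geometries from B3LYP-D3(BJ)/def2-SVP in the gas phase, and a barrier is counted from the reactant at its lowest located minimum. The calculation places the saddle point at a 10.8 kcal/mol barrier in electronic energy above the reactant at its lowest located minimum at ωB97M-V/def2-TZVP//B3LYP-D3(BJ)/def2-SVP in the gas phase.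

What does zero-point energy do to that figure? With it, the saddle point stands at a 10.6 kcal/mol barrier in electronic energy with zero-point energy above the reactant at its lowest located minimum at ωB97M-V/def2-TZVP//B3LYP-D3(BJ)/def2-SVP in the gas phase.

How does the climb look in enthalpy? This kind of energy places the saddle point at a 9.9 kcal/mol barrier in enthalpy above the reactant at its lowest located minimum at ωB97M-V/def2-TZVP//B3LYP-D3(BJ)/def2-SVP in the gas phase.

And in free energy, with every vibration treated as harmonic? That treatment yields an 11.7 kcal/mol barrier in free energy (harmonic, 1 atm) above the reactant at its lowest located minimum at ωB97M-V/def2-TZVP//B3LYP-D3(BJ)/def2-SVP in the gas phase. Read as a shift, going from electronic energy to free energy (harmonic, 1 atm) at B3LYP-D3(BJ)/def2-SVP in the gas phase moves the barrier, counted from the reactant at its lowest located minimum, by 0.9 kcal/mol, which counts as about the same.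

The soft vibrations can be handled in another way. The treatment of low modes after Grimme gives each vibration an entropy between that of a harmonic oscillator and that of a free rotor, closer to the rotor the softer the vibration is, while zero-point energy and enthalpy stay harmonic. What does that treatment make of this saddle point? It comes out at an 11.3 kcal/mol barrier in free energy (low modes after Grimme, 1 atm) above the reactant at its lowest located minimum at ωB97M-V/def2-TZVP//B3LYP-D3(BJ)/def2-SVP in the gas phase.

Last comes the standard state: what happens to each free energy when the reference becomes a molar concentration? The harmonic treatment yields an 11.7 kcal/mol barrier in free energy (harmonic, 1 M) above the reactant at its lowest located minimum at ωB97M-V/def2-TZVP//B3LYP-D3(BJ)/def2-SVP in the gas phase. The treatment of low modes yields an 11.3 kcal/mol barrier in free energy (low modes after Grimme, 1 M) above the reactant at its lowest located minimum at ωB97M-V/def2-TZVP//B3LYP-D3(BJ)/def2-SVP in the gas phase.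

Where does the step lead, once the ring has closed? The path ends with a -49.6 kcal/mol reaction energy in electronic energy between the minima at the two ends of the path at ωB97M-V/def2-TZVP//B3LYP-D3(BJ)/def2-SVP in the gas phase. The calculation also finds a -40.7 kcal/mol reaction energy in electronic energy between the minima at the two ends of the path at B3LYP-D3(BJ)/def2-SVP in the gas phase.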